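The starting ether `c1cc(/[CH:9]=[CH:3]/[O:6][CH2:2][CH:4]=[CH2:7])ccn1` joins two three-atom units through O6. On one side stands the vinyl unit C9, C3 and O6, with a pyridyl ring on C9, joined at the ring carbon opposite the nitrogen atom; on the other stands the allyl unit C2, C4 and C7, which carries only hydrogen atoms. C7 is a free methylene end, and C2 is the methylene group bound to O6. For the rearrangement C9-C7 forms and O6-C2 breaks. In the drawn product C3-O6 rises to a double bond, giving an aldehyde group, and C2-C4 rises to a double bond, while C9-C3 drops to a single bond and C4-C7 drops to a single bond. C9 ends with four different neighbours and becomes a stereocentre. The whole change on the chair path reads `c1cc(/[CH:9]=[CH:3]/[O:6][CH2:2][CH:4]=[CH2:7])ccn1>>c1cc([C@H:9]([CH2:7][CH:4]=[CH2:2])[CH:3]=[O:6])ccn1`.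

The six reacting atoms close a ring of six atoms at the transition state, and this ring can take two shapes. The chair path is drawn leading to `[CH2:2]=[CH:4][CH2:7][C@H:9]([CH:3]=[O:6])c1ccncc1` and the boat path to `[CH2:2]=[CH:4][CH2:7][C@@H:9]([CH:3]=[O:6])c1ccncc1`; these are mirror images, and the hand drawn is arbitrary, since the achiral ether gives both enantiomers by each of the two paths. The bonds that change are the same in both.

From the structures alone, the forecaster reasoned that a chair ring should keep the two ends staggered and would avoid eclipsed hydrogen atoms on the allyl and vinyl units. It reasoned that a boat would bring C3 and C4 close through space, and that the filled orbitals of the two units would then repel each other. The forecaster thought that the pyridyl ring on C9 should find room in the chair, and that the boat would offer nothing in return, since no ring constraint and no second substituent is present. Any support that the pyridyl ring might lend to C9 was expected to act alike in both shapes. The forecaster expected that the chair path would have the lower barrier, by a margin that it judged typical of an open-chain ether of this kind.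

For the energies, the level is ωB97M-V/def2-TZVP//B3LYP-D3(BJ)/def2-SVP in the gas phase and the energies are given in electronic energy, unless something else is named; a barrier is counted from the reactant at its lowest located minimum. On the question of which shape, the blind forecast that the chair path would have the lower barrier holds: the barrier in electronic energy above the reactant at its lowest located minimum at ωB97M-V/def2-TZVP//B3LYP-D3(BJ)/def2-SVP in the gas phase on the chair path, 32.0 kcal/mol, is lower than that on the boat path, 36.0 kcal/mol. The blind forecast of 5.0 kcal/mol for the gap by which the chair path would lie below the other, both barriers taken in electronic energy above the reactant at its lowest located minimum at ωB97M-V/def2-TZVP//B3LYP-D3(BJ)/def2-SVP in the gas phase, came out 1.0 kcal/mol too large, which counts as a hit. Set side by side, the barrier in electronic energy above the reactant at its lowest located minimum at ωB97M-V/def2-TZVP//B3LYP-D3(BJ)/def2-SVP in the gas phase of the chair path lies 4.0 kcal/mol below that of the boat path. The two products are mirror forms at C9, and in the calculation the reaction energy in electronic energy between the separate, relaxed molecules of the two sides at ωB97M-V/def2-TZVP//B3LYP-D3(BJ)/def2-SVP in the gas phase on the boat path, -15.4 kcal/mol, and that on the chair path, -15.0 kcal/mol, are about the same; the small gap can only come from the conformers computed.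

What sets the two saddle points apart is read from bond orders and charges; charges are IAO charges and bond orders are Wiberg bond orders in the IAO basis, at B3LYP-D3(BJ)/def2-SVP. As to the place on the path, the transition state is central in both paths. Within the chair ring, O6-C2 is further along than C9-C7 at the chair transition state, and within the boat ring likewise O6-C2 is further along than C9-C7 at the boat transition state. For the carbon-oxygen bond that is given up, the share of its change in bond order that O6-C2 has made at the chair transition state, 57%, is smaller than that at the boat transition state, 63%. In the remaining quantities the two paths are about the same in the share of its change in bond order that C9-C7 has made, the charge on C9, the charge on O6, the charge on C2 and the charge on C7, all at the transition state. The geometries were optimised at another level, where the barrier in electronic energy above the reactant at its lowest located minimum at B3LYP-D3(BJ)/def2-SVP in the gas phase on the boat path, 29.9 kcal/mol, is higher than that on the chair path, 26.7 kcal/mol. In the end the chair path is favoured over the boat path, of the paths computed.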